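`c1c(-c2nc3c([nH]2)cccc3)c[c:3]([NH:4][C:1]([c:5]2[cH:2]ccs2)=[O:6])c(OC)c1`

We begin with the rings: a benzene ring holds a methoxy group, a benzimidazole sits opposite that group, and ring carbon C3, beside the methoxy group, carries amide nitrogen N4. Carbonyl carbon C1 joins a thiophene at C5. Here is the drawing: `c1c(-c2nc3c([nH]2)cccc3)c[c:3]([NH:4][C:1]([c:5]2[cH:2]ccs2)=[O:6])c(OC)c1`

The moving part is C1-N4. What happens here is a turn around the bond from carbon to nitrogen in an N-aryl amide. O6 sits on C1, and C3 and H4 sit on N4. The source of both energies and geometries is OrbMol v2, a neural network potential. We hold those results back for a moment and hear the forecast first.

The forecaster saw the drawing, the kind of step and a note on the starting form, and no number. It took the start for the usual extended anilide, with a contact between H4 and the methoxy oxygen holding the aryl ring flat. It reasoned that turning about C1-N4 broke the amide resonance, at a reduced cost because the aryl ring and the electron-rich thiophene already shared electrons with the amide, and it added a little for the lost contact. For the finish it pushed the aryl ring against the thiophene and out of plane, giving up conjugation and the contact. At the saddle point it pictured the nitrogen turning pyramidal and C1-N4 becoming almost a single bond.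

We now write the calculation on the board, geometry first. OrbMol v2 was built to copy ωB97M-V/def2-TZVPD. The side of O6 is held by C3 at the outset and by H4 at the finish. At the outset the dihedral angle O6-C1-N4-C3 is about 0°, at the top -62°, at the finish about -165°. At the top the dihedral angle O6-C1-N4-H4 comes to 68°; it is about 175° at the outset and about 10° at the finish. At the top C3 and H4 straddle the carbonyl plane and lean toward O6. We put the ruler on the bond that turns. C1-N4 goes from 1.36 Å through 1.44 Å at the top to 1.37 Å. The guess for the axis at the saddle point, 1.43 Å, ended up 0.01 Å too short. We then read the carbonyl and the nitrogen. C1-O6 is 1.22 Å at the outset, 1.20 Å at the top and 1.21 Å at the finish. The sum of the three bond angles at N4 reads about 340° at the top, against 360° at the outset and 360° at the finish. Only one of the two paths over the top was followed. We turn to the far side of the carbonyl, to the thiophene. The group joined through C1-C5 turns as well. The twist about C1-C5 (zero when flat) moves from about 15° through about 0° at the top to about 50°.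

Now the energies. The zero is the starting form, in gas-phase electronic energy. The turn costs a climb of 13.9 kcal/mol to the saddle point. The path was followed from one initial conformer. For the barrier the guess stood at 17.0 kcal/mol, 3.1 kcal/mol too high. The second minimum sits 4.6 kcal/mol above the first. The board also carries a barrier of 9.3 kcal/mol for the way back. The guess for end minus start, 5.5 kcal/mol, was 0.9 kcal/mol too high.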